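`CC(C)(C)[S@@:4](=[O:6])[S:1][CH2:5]c1c(F)c(F)c(F)c(F)c1F>>CC(C)(C)[S:4][OH:6].Fc1c(F)c(F)c([CH:5]=[S:1])c(F)c1F`

`CCC[CH2:5][S:1][S@:4](C(C)(C)C)=[O:6]>>CCC[CH:5]=[S:1].CC(C)(C)[S:4][OH:6]`

As drawn, from left to right, either reaction is a syn elimination of a thiosulfinate over five centres, giving a thiocarbonyl compound and a sulfenic acid.

Both reactions share the same sulfur end: S4 carries a tert-butyl group and the oxygen O6, and it is joined to a second sulfur, S1. S1 is joined in turn to the carbon C5, which carries H5 and one further hydrogen.

The bond changes are the same in the pentafluorophenyl member and the propyl member. H5-O6 forms, and H5-C5 breaks. S1-S4 breaks too. C5-S1 rises to a double bond, and S4-O6 drops to a single bond. At the transition state, the reacting atoms H5, C5, S1, S4 and O6 form a ring of five atoms.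

The one thing changed is the group on C5. In the pentafluorophenyl member, it is a six-membered carbon ring joined to C5 through one ring carbon, with a fluorine on each of the other five. In the propyl member, it is an open chain of three carbons. Either group is bonded directly to C5, one of the atoms whose bonds change, and the bonds inside the group are drawn unchanged.

Each reaction gives two products. One is the sulfenic acid, the same in both: the tert-butyl group on S4, then O6, then H5. The other is the thiocarbonyl compound built on C5 and S1, which carries the pentafluorophenyl ring in one member and the propyl chain in the other.

Both members' barriers are counted from the reactant at its lowest located minimum; no lower barrier is named where the two lie within 1.0 kcal/mol; every barrier below is an electronic energy in the gas phase; each structure is the one optimised at B3LYP-D3(BJ)/def2-SVP, whatever the level of its energy.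

The pentafluorophenyl member comes to a barrier of 21.6 kcal/mol at M06-2X/def2-TZVP, the propyl member to one of 25.7 kcal/mol; the gap is 4.1 kcal/mol, and the lower barrier is the pentafluorophenyl member's.

For the pentafluorophenyl member the barrier at ωB97M-V/def2-TZVP is 24.0 kcal/mol, for the propyl member it is 27.8 kcal/mol; between the two lies a gap of 3.8 kcal/mol, the pentafluorophenyl member being the lower.

The pentafluorophenyl member's barrier moves by +2.4 kcal/mol from M06-2X/def2-TZVP to ωB97M-V/def2-TZVP, the propyl member's by +2.1 kcal/mol; the gap between the two, counted as the propyl member's barrier less the pentafluorophenyl member's, changes from +4.1 kcal/mol to +3.8 kcal/mol, by 0.3 kcal/mol.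

Taking the counted pairs of the class together, 64 pairs of 51 reactions, by size, the median move is 2.1 kcal/mol for a barrier and 0.2 kcal/mol for a gap, and eight gaps of ten move by 0.3 kcal/mol or less; where the gap is called at M06-2X/def2-TZVP, in 35 pairs, the order holds at ωB97M-V/def2-TZVP in 33, turns in none and is too close to call in 2; this pair is among those counted.

With a further pair of the class in view, take the gap at M06-2X/def2-TZVP as the estimate of the gap at ωB97M-V/def2-TZVP, usually to within 0.3 kcal/mol; a single barrier is another matter: its median move, 2.1 kcal/mol, is at least twice the gap's, 0.2 kcal/mol; the 0.3 kcal/mol comes from the spread of the gaps' moves and says nothing of the error of either level.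

For this pair the gap's move is 0.3 kcal/mol: within the 0.3 kcal/mol that covers eight cases of ten; the pentafluorophenyl member has the lower barrier at M06-2X/def2-TZVP and at ωB97M-V/def2-TZVP alike: the order holds.

How often such an estimate holds was counted on some computed cases of the class; for further cases it may hold less often.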